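`CC(C)[n:1]1[n:7][cH:8][n:5][n:3]1`

Look at the ring with me. You have five atoms in it, four nitrogens and one carbon, and the isopropyl group sits on N1. N1 is bonded to N7 and N3 in the ring. C8 carries the ring's one hydrogen and stands between N7 and N5, and N5 is bonded to N3. Now the step as drawn: `CC(C)[n:1]1[n:7][cH:8][n:5][n:3]1>>CC(C)[N-:1][N+:7]#[CH:8].[N:5]#[N:3]`. The step drawn here, read from left to right, is a loss of dinitrogen from a 2-substituted tetrazole to a nitrile imine. What must change? Two bonds break, C8-N5 and N1-N3, and the ring opens. N3 and N5 leave as a separate molecule. Behind them stays a chain in which N1 bears the isopropyl group and a formal negative charge, N7 bears a formal positive charge, and C8 keeps its hydrogen.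

So what do you want to know? How high is the saddle point between these two sides? Does that height change with the kind of energy you quote? And from which point do you count it? Let us fix our terms: unless something else is named, an energy here is an electronic energy at ωB97M-V/def2-TZVP on geometries from B3LYP-D3(BJ)/def2-SVP in the gas phase and a barrier is counted from the reactant at its lowest located minimum.

Start with the bare electronic energy, where the step faces a 53.3 kcal/mol barrier at ωB97M-V/def2-TZVP//B3LYP-D3(BJ)/def2-SVP in the gas phase, in electronic energy, above the reactant at its lowest located minimum. With zero-point energy in the count, you reach a 49.1 kcal/mol barrier at ωB97M-V/def2-TZVP//B3LYP-D3(BJ)/def2-SVP in the gas phase, in electronic energy with zero-point energy, above the reactant at its lowest located minimum. Turn to enthalpy and you find a 49.8 kcal/mol barrier at ωB97M-V/def2-TZVP//B3LYP-D3(BJ)/def2-SVP in the gas phase, in enthalpy, above the reactant at its lowest located minimum. What about free energy? The harmonic treatment brings a 48.1 kcal/mol barrier at ωB97M-V/def2-TZVP//B3LYP-D3(BJ)/def2-SVP in the gas phase, in free energy (harmonic, 1 atm), above the reactant at its lowest located minimum. And the low modes? Grimme's treatment of them brings a 48.4 kcal/mol barrier at ωB97M-V/def2-TZVP//B3LYP-D3(BJ)/def2-SVP in the gas phase, in free energy (low modes after Grimme, 1 atm), above the reactant at its lowest located minimum.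

One choice remains for you. A standard state is the reference concentration of each dissolved species, or the reference pressure of a gas, at which a free energy is quoted. Change that reference and the harmonic treatment brings a 48.1 kcal/mol barrier at ωB97M-V/def2-TZVP//B3LYP-D3(BJ)/def2-SVP in the gas phase, in free energy (harmonic, 1 M), above the reactant at its lowest located minimum. Grimme's treatment of the low modes now brings a 48.4 kcal/mol barrier at ωB97M-V/def2-TZVP//B3LYP-D3(BJ)/def2-SVP in the gas phase, in free energy (low modes after Grimme, 1 M), above the reactant at its lowest located minimum.

Where does the count begin? One molecule stands to the left of the arrow, so the count starts from that molecule. The path has an end of its own as a second zero, and there you read a 53.3 kcal/mol barrier at ωB97M-V/def2-TZVP//B3LYP-D3(BJ)/def2-SVP in the gas phase, in electronic energy, above the minimum at the reactant end of the path.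

Where does the step lead? The step has a 26.0 kcal/mol reaction energy at ωB97M-V/def2-TZVP//B3LYP-D3(BJ)/def2-SVP in the gas phase, in electronic energy, between the minima at the two ends of the path. The path shows a 24.9 kcal/mol reaction energy at B3LYP-D3(BJ)/def2-SVP in the gas phase, in electronic energy, between the minima at the two ends of the path.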